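Take the reaction as drawn, `C[N+:1](=[CH2:8])[N-:9]C(=O)C(F)(F)F.c1coc([C:6]#[CH:7])n1>>C[N:1]1[CH2:8][CH:7]=[C:6](c2ncco2)[N:9]1C(=O)C(F)(F)F`, and start with the groups. On the left-hand molecule, N1 carries a methyl group and a formal positive charge, and it is double-bonded to the methylene carbon C8. Next to it stands N9 with a formal negative charge, and N9 bears a carbonyl group whose carbon holds a trifluoromethyl group. What about the alkyne? C7 is its terminal carbon, with one hydrogen, and C6 carries the oxazole ring. As drawn, from left to right, this step is a 1,3-dipolar cycloaddition of an azomethine imine to an alkyne. Which bonds have to change? C8-C7 forms and N9-C6 forms, C8-N1 drops to a single bond, and C7-C6, drawn triple on the left, is drawn double on the right. The product is a five-membered ring with two neighbouring nitrogens.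

Now, how high is the barrier of this step? And when you say "the barrier", which number do you mean? One saddle point can carry several correct numbers, and you have to name the one you quote. Start with this convention: what follows is electronic energy at ωB97M-V/def2-TZVP on geometries from B3LYP-D3(BJ)/def2-SVP in the gas phase, with each barrier counted from the separated molecules, wherever nothing else is named. On that footing the step faces a 12.3 kcal/mol barrier above the separated molecules, in electronic energy at ωB97M-V/def2-TZVP//B3LYP-D3(BJ)/def2-SVP in the gas phase.

Now go through the other kinds of energy, one at a time. Zero-point energy is the vibrational energy that a molecule keeps even in its lowest vibrational level. With that term included, the step faces a 12.9 kcal/mol barrier above the separated molecules, in electronic energy with zero-point energy at ωB97M-V/def2-TZVP//B3LYP-D3(BJ)/def2-SVP in the gas phase. What about enthalpy? Here you read a 12.7 kcal/mol barrier above the separated molecules, in enthalpy at ωB97M-V/def2-TZVP//B3LYP-D3(BJ)/def2-SVP in the gas phase. Next comes free energy, where the harmonic treatment gives a 26.2 kcal/mol barrier above the separated molecules, in free energy (harmonic, 1 atm) at ωB97M-V/def2-TZVP//B3LYP-D3(BJ)/def2-SVP in the gas phase. Treat the low modes differently and you have a 27.0 kcal/mol barrier above the separated molecules, in free energy (low modes after Grimme, 1 atm) at ωB97M-V/def2-TZVP//B3LYP-D3(BJ)/def2-SVP in the gas phase. The last choice is the standard state. Harmonic modes on the other standard state give a 24.3 kcal/mol barrier above the separated molecules, in free energy (harmonic, 1 M) at ωB97M-V/def2-TZVP//B3LYP-D3(BJ)/def2-SVP in the gas phase. The low-mode treatment on that same standard state gives a 25.1 kcal/mol barrier above the separated molecules, in free energy (low modes after Grimme, 1 M) at ωB97M-V/def2-TZVP//B3LYP-D3(BJ)/def2-SVP in the gas phase.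

And where does the step lead? The path has a reaction energy of -49.1 kcal/mol between the minima at the two ends of the path, in electronic energy at B3LYP-D3(BJ)/def2-SVP in the gas phase. It also has a reaction energy of -51.0 kcal/mol between the minima at the two ends of the path, in electronic energy at ωB97M-V/def2-TZVP//B3LYP-D3(BJ)/def2-SVP in the gas phase.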